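`C[N+:7]([C-:1](c1cccc(F)c1)[CH:9]=[CH2:4])=[CH2:2]>>C[N:7]1[C:1](c2cccc(F)c2)=[CH:9][CH2:4][CH2:2]1`

`C[N+:7]([C-:1](c1ccccc1F)[CH:9]=[CH2:4])=[CH2:2]>>C[N:7]1[C:1](c2ccccc2F)=[CH:9][CH2:4][CH2:2]1`

As drawn, from left to right, either reaction is a 1,5-electrocyclisation of a C-vinyl azomethine ylide.

The single change between the two structures is the position of one fluorine atom on the phenyl ring carried by C1. In the 3-fluorophenyl member, one ring carbon lies between the carbon bearing fluorine and the ring carbon attached to C1; in the 2-fluorophenyl member, those two ring carbons are directly bonded. Each reactant is an open-chain ylide. N7 carries a formal positive charge, a methyl group and a methylene end, C2, joined to it by a double bond, while C1 carries the formal negative charge and a vinyl group made up of C9 and C4. The reacting atoms are the same in both members. C2-C4 forms as the one new bond, joining the methylene end on nitrogen to the terminal carbon of the vinyl group, and no bond breaks. N7-C2 drops to a single bond, C9-C4 drops to a single bond, and C1-C9 rises to a double bond. The fluorophenyl group stands on C1, an atom next to both N7 and C9 and at neither end of the new bond. The fluorine stands outside the reacting atoms, on the phenyl ring. Each product carries no formal charges and contains a five-membered ring with one nitrogen, which bears the methyl group, and one carbon-carbon double bond. The ring carbon between that double bond and the nitrogen bears the fluorophenyl group.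

Both kinds of energy rest on the geometries computed at B3LYP-D3(BJ)/def2-SVP, and the harmonic frequencies are computed there too; gaps of 1.0 kcal/mol or less are left uncalled; for either member a barrier is the height above the reactant at its lowest located minimum; the barriers are given at B3LYP-D3(BJ)/def2-SVP, in the gas phase, all of them; a zero-point-corrected energy holds the electronic energy and the zero-point energy of the harmonic vibrations. The barriers in electronic energy are 10.7 kcal/mol for the 3-fluorophenyl member and 12.0 kcal/mol for the 2-fluorophenyl member; the gap is 1.3 kcal/mol, and the lower barrier is the 3-fluorophenyl member's. The 3-fluorophenyl member comes to a barrier of 10.4 kcal/mol in the zero-point-corrected energy, the 2-fluorophenyl member to one of 11.8 kcal/mol; between the two lies a gap of 1.4 kcal/mol, the 3-fluorophenyl member being the lower. From electronic energy to the zero-point-corrected energy the 3-fluorophenyl member's barrier moves by -0.3 kcal/mol and the 2-fluorophenyl member's by -0.2 kcal/mol; the gap, the 2-fluorophenyl member's barrier less the 3-fluorophenyl member's, goes from +1.3 kcal/mol to +1.4 kcal/mol: a move of 0.1 kcal/mol. Among 123 counted pairs that 79 reactions of the class form, a barrier's move has a median size of 0.2 kcal/mol, a gap's move one of 0.1 kcal/mol, and eight of ten gaps move by no more than 0.3 kcal/mol; among the 61 pairs with a called gap in electronic energy the order is the same in the zero-point-corrected energy for 61, the other way round for none and too close to call for none; this pair is one of those counted. Where a further pair of the class comes in, carry the gap over from electronic energy to the zero-point-corrected energy unchanged and allow 0.3 kcal/mol, which covers eight cases of ten; against a gap's 0.1 kcal/mol, a barrier's own median move is 0.2 kcal/mol: twice as much or more; how true the harmonic treatment is lies outside these numbers. Here the gap moves by 0.1 kcal/mol, which is within the allowance of 0.3 kcal/mol; the 3-fluorophenyl member has the lower barrier in electronic energy and in the zero-point-corrected energy alike: the order holds.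

How often such an estimate holds was counted on some computed cases of the class; for further cases it may hold less often.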